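The forecaster's first thought went to what was drawn: `C/[C:6](C1OCCO1)=[S+:4]\[O-:5].COC(=O)[CH:1]=[CH2:7]>>COC(=O)[C@@H:1]1[C@:6](C)(C2OCCO2)[S:4][O:5][CH2:7]1`. As drawn, from left to right, this step is a 1,3-dipolar cycloaddition of a sulfine (a thiocarbonyl oxide) to an alkene. Partner A is `C/[C:6](=[S+:4]\[O-:5])C1OCCO1`, which bears S4, O5 and C6, and partner B is `[CH2:7]=[CH:1]C(=O)OC`, which bears C1 and C7. In partner A, C6 carries a methyl group and a dioxolane ring, and S4 stands between C6 and O5. In partner B, C1 bears the methyl ester and C7 is the unsubstituted methylene end. Two bonds form, C6-C1 and O5-C7, and the product holds a five-membered ring of C1, C6, S4, O5 and C7.

The forecaster pictured the sulfine as a three-atom unit whose ends C6 and O5 would close onto the two alkene carbons. It reasoned that the barrier would come from bending the sulfine out of planarity, from losing the conjugation of the alkene and from the entropy cost of uniting two molecules. It expected the quaternary centre being built at C6 to make that barrier somewhat high. The forecaster argued that a carbon bearing both a methyl group and a dioxolane ring would bond only reluctantly to C1. It thought that the oxygen end would deform more easily. It reasoned that the ester on C1 would polarize the alkene and favour some charge at C1, which should keep the carbon-carbon bond lagging. The forecaster expected O5-C7, the bond to the methylene end, to be markedly shorter than C6-C1 at the transition state. It concluded that the transition state would be central, with one bond ahead of the other.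

In the calculation, the path runs in one stage, and the saddle point on that path carries a single imaginary frequency of 429i cm-1. C6-C1 makes up 44% of the stretching of the two forming bonds in the imaginary mode, and O5-C7 makes up 56% of the stretching of the two forming bonds in the imaginary mode.

The geometry of the saddle point comes next, one forming bond at a time. For the carbon-carbon bond the calculation places C6-C1 at 1.55 Å at the product end of the path and C6-C1 at 2.34 Å at the transition state. The forecast of 2.45 Å for C6-C1 is 0.11 Å longer than the calculated value and counts as a hit. The oxygen-carbon bond comes out with O5-C7 at 1.42 Å at the product end of the path and O5-C7 at 1.96 Å at the transition state. The forecast of 2.05 Å for O5-C7 is 0.09 Å longer than the calculated value and counts as a hit.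

The next question is the bonding at that point. The charges are IAO charges and the bond orders are of Wiberg's kind, in the IAO basis, at B3LYP-D3(BJ)/def2-SVP. The two forming bonds carry a bond order of 0.32 for C6-C1 at the transition state and a bond order of 0.45 for O5-C7. Within the partners themselves, the computed structure has a bond order of 1.30 for C6-S4, a bond order of 1.42 for C1-C7 and a bond order of 1.09 for S4-O5. C6-C1 has covered 33% of the way to its product bond order, and O5-C7 has covered 46% of the way to its product bond order. The two forming bonds have made 39% of their change in bond order on average, and the structure has a synchronicity of 0.84 at the transition state. The blind forecast that the transition state would be central does not hold: this is an early transition state.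

The orbitals of the separated partners come in at this point. Among the frontier levels, the gap from the HOMO of partner A to the LUMO of partner B at B3LYP-D3(BJ)/def2-SVP, 5.2 eV, is smaller than the gap from the HOMO of partner B to the LUMO of partner A at B3LYP-D3(BJ)/def2-SVP, 5.6 eV.

The energies of the step remain. The level is ωB97M-V/def2-TZVP//B3LYP-D3(BJ)/def2-SVP in the gas phase and the energies are given in free energy (harmonic, 1 atm), unless something else is named; a barrier is counted from the separated molecules. Over the whole step the calculation arrives at a -14.8 kcal/mol reaction energy in free energy (harmonic, 1 atm) between the separate, relaxed molecules of the two sides at ωB97M-V/def2-TZVP//B3LYP-D3(BJ)/def2-SVP in the gas phase. The climb from the two partners to the saddle point comes out as a barrier of 34.6 kcal/mol in free energy (harmonic, 1 atm) above the separated molecules at ωB97M-V/def2-TZVP//B3LYP-D3(BJ)/def2-SVP in the gas phase. The blind forecast of 27.0 kcal/mol for the barrier in free energy (harmonic, 1 atm) above the separated molecules at ωB97M-V/def2-TZVP//B3LYP-D3(BJ)/def2-SVP in the gas phase lies 7.6 kcal/mol under the calculated value.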